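How high is the barrier to passing one aryl ring by the other in this biaryl? The drawing gives the case: `O(c1cc[cH:3][c:7](-[c:6]2[cH:2]ccc[c:11]2-[c:10]2[n:9]c3c(cccc3)o2)[c:4]1[O:8]C)C`. The moving part is C6-C7, the bond joining a dimethoxyphenyl ring to a benzene ring that carries a benzoxazole at C11. No bond forms or breaks: this is the passage of two joined aromatic rings through one plane. Next to the axis, C4 bears a methoxy group, C3 bears a hydrogen, C11 bears an aryl ring and C2 bears a hydrogen. Going through the plane brings C11 past C3 and C2 past C4. A neural network potential named OrbMol v2 gave both energies and geometries.

The forecaster read this as a doubly ortho-substituted biaryl and took the named passage as the favourable one, in which each large group slid past a hydrogen and no substituent met another. The methoxy was judged cheap, oxygen being small and its methyl free to point away from the bond. The benzoxazole was taken as the main cost, though its attached carbon, flanked only by a ring oxygen and a nitrogen, seemed slimmer than a phenyl group, and the whole group seemed able to turn aside during the pass. Some splaying and bending of the rings was still charged to the flat form, with only a little repaid by conjugation. The forecaster summed a large share for the heteroaryl and a minor one for the methoxy to reach a moderate barrier. At the start the rings were pictured as strongly twisted but short of perpendicular, the electron-rich ring leaning over the benzoxazole with some face-to-face attraction.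

The calculated path allows the picture of the start to be tested first. The angle between the two ring planes goes from about 60° in the first minimum to 4° at the saddle point and to about 70° in the second minimum. The guess for the twist at the start, 61°, lay about 1° too wide. C11-C10 turns as well on the way. The potential imitates ωB97M-V with def2-TZVPD. The torsion C11-C6-C7-C4 is 175° in the transition state. C6-C7 goes from 1.49 Å in the first minimum to 1.51 Å in the transition structure and to 1.49 Å in the second minimum. The angle C6-C7-C3 reads 121° at the transition state, against 120° in the first minimum and 120° in the second minimum. Where C11 passes C3, C10···H3 closes to 2.09 Å at the saddle, and where C2 passes C4, H2···O8 closes to 1.98 Å in the transition structure.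

Energies are gas-phase electronic energy, counted from the starting form. The path climbs over a barrier of 14.2 kcal/mol. The barrier comes from one initial conformer. Set against this figure, the guess of 13.5 kcal/mol for the barrier ended up 0.7 kcal/mol too low. The end lies 2.7 kcal/mol above the start, which leaves 11.5 kcal/mol for the reverse step. The passage with C11 facing C4 was not computed.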